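`CC(C)(C)[N+:1]([B-:7](F)(F)[CH2:4][CH:5]=[CH2:3])=[CH2:6]`

The ring of atoms in which the bonds change has six members, N1, C6, C3, C5, C4 and B7, and it can be traced in the reaction as drawn: `CC(C)(C)[N+:1]([B-:7](F)(F)[CH2:4][CH:5]=[CH2:3])=[CH2:6]>>CC(C)(C)[N:1]([B:7](F)F)[CH2:6][CH2:3][CH:5]=[CH2:4]`. The step drawn here, read from left to right, is a transfer of the allyl group from boron to the imine carbon within the adduct of an allylborane with an imine, over a ring of six, giving an aminoborane. On the left stands one molecule, neutral overall, with two formal charges: a negative one on B7 and a positive one on N1. N1-C6 is drawn as a double bond, and another double bond, C3-C5, lies at the far end of the allyl group, which is held to boron through C4. On the right stands one molecule again, an aminoborane in which neither B7 nor N1 bears a formal charge. The new bond is C3-C6, joining the terminal carbon of the allyl group to the imine carbon. The bond that is gone is C4-B7, and B7 is left with three bonds. C3-C5 drops to a single bond, C5-C4 rises to a double bond, and N1-C6 drops to a single bond. N1 now bears a chain of four carbons, running C6, C3, C5, C4, with the double bond at its terminal carbon. Two fluorine atoms sit at B7 and a tert-butyl group at N1; C6, C3 and C4 each carry two hydrogens, and C5 carries one. The class is one in which one molecule becomes another; both reaction energies are differences between the reactant and the product, each at its lowest located minimum, product side less reactant side; geometries, harmonic frequencies and energies are all computed at B3LYP-D3(BJ)/def2-SVP in the gas phase. This step's reaction energy: -21.7 kcal/mol in electronic energy, -20.0 kcal/mol with zero-point energy; the correction is +1.7 kcal/mol. Every vibration keeps some energy even at absolute zero, its zero-point energy; no molecule is gained or lost here, so the correction reflects stiffer or softer vibrations, not more or fewer of them. For the 14,077 computed steps of whatever class in which one molecule becomes another, the largest with 26 non-hydrogen atoms, 0.0 kcal/mol is the median correction, and from -0.9 kcal/mol to +1.8 kcal/mol lie four in five; for a step whose class is not counted, that gives: the electronic reaction energy as it stands, margin 1.8 kcal/mol. For the 42 steps counted in this class alone the correction has a median of +1.8 kcal/mol and spans +1.4 kcal/mol to +2.2 kcal/mol in four cases of five; the step told here stands inside that range. On a further step of the class the estimate of the reaction energy with zero-point energy is its electronic reaction energy plus 1.8 kcal/mol, give or take 0.4 kcal/mol (how far that range reaches from its median); the margins told here describe the correction's spread, not the reaction energy's accuracy. Worked on this step, the rule by the count of molecules keeps -21.7 kcal/mol; computed: -20.0 kcal/mol; 1.7 kcal/mol apart, inside the count's margin of 1.8 kcal/mol. Worked with the class's median, -21.7 kcal/mol plus 1.8 kcal/mol comes to -19.9 kcal/mol, 0.1 kcal/mol from the computed -20.0 kcal/mol, inside the class's margin of 0.4 kcal/mol; of the two the class's rule lands nearer.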